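In the step `Nc1ccccc1NC(CCCCCc1nc(-c2ccccc2)c[c:7](=[O:4])[nH:6]1)=O.C[OH:9]>>c1c(N)c(NC(CCCCCc2[n:6][c:7](cc(-c3ccccc3)n2)[OH:4])=O)ccc1.C[OH:9]`, O4-H9 and H6-O9 form, while N6-H6 and H9-O9 break. The drawing shows a proton shift from a nitrogen to the oxygen of the carbonyl group beside it, with methanol carrying the proton. The ring of the substrate has six atoms, two of them nitrogens; one ring carbon bears a phenyl group, and the carbon between the two nitrogens bears a chain of five methylene groups capped by an amide, whose nitrogen carries a benzene ring with an amino group beside it. N6 bears H6 and is bonded to C7, and C7 bears O4 as a carbonyl oxygen. In the methanol, O9 bears H9 and a methyl group. On the product side, C7-O4 drops to a single bond, O4 bears the former H9 and N6 carries no hydrogen, while O9 bears the former H6 and the methyl group. GFN2-xTB supplied the Wiberg bond orders. Where do H9 and H6 stand at the transition state: nearer the atoms they leave or the atoms they reach? Has the forming O4-H9 come as far as the forming H6-O9? How much double-bond character remains in C7-O4 there? And how high is the barrier for this step?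

In the reactants the computation returns N6-H6 of length 1.02 Å at the reactant end and an H9-O9 distance of 0.98 Å at the start of the path. On the product side, the optimised structure has O4-H9 measuring 0.99 Å at the path's product end and an H6-O9 distance of 0.98 Å at the product end. The saddle point shows O4-H9 of length 1.21 Å and H6-O9 at 1.23 Å and N6-H6 at 1.27 Å and H9-O9 at 1.22 Å. O4-H9 at the transition state, 1.21 Å, and H6-O9, 1.23 Å, are about the same. Turning from distances to bond orders, the two forming bonds carry O4-H9 with a bond order of 0.43 at the saddle point and H6-O9 with a bond order of 0.43. The two breaking bonds carry N6-H6 with a bond order of 0.44 and H9-O9 with a bond order of 0.41. The carbon-oxygen bond appears as C7-O4 with a bond order of 1.30.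

The neural network potential OrbMol v2 supplied energies and structures. The potential imitates ωB97M-V with def2-TZVPD. A small network taught on like steps at the potential's target DFT level adjusted the electronic energies and left the geometries unchanged. For the energies, numbers mean gas-phase free energy (low modes after Grimme, 1 atm and 298 K), counted from the two partners' complex. This step comes out at a 12.2 kcal/mol barrier. For the whole step the computation finds a reaction energy that comes to 2.9 kcal/mol between the path's two minima, the products lying together as one complex. The barrier counts from one arrangement and conformer of the partners, and a lower one may exist. Thermal terms were taken from the potential without the correction.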